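`FC(F)(F)[C:1]#[N+:8][O-:9].CC(=O)O[C:7]1=[CH:5]CCC1`

Notes to self: one saddle point, several barriers.

C1 carries the trifluoromethyl group and is triple-bonded to N8, and N8 holds O9, with a positive charge drawn on N8 and a negative charge on O9. In the other partner, C7 carries the oxygen of an acetoxy group and is double-bonded to C5, which bears one hydrogen. Both C7 and C5 belong to a ring of five carbons.

As drawn: `FC(F)(F)[C:1]#[N+:8][O-:9].CC(=O)O[C:7]1=[CH:5]CCC1>>CC(=O)O[C@:7]12CCC[C@H:5]1[O:9][N:8]=[C:1]2C(F)(F)F`.

As drawn, from left to right, this step is a 1,3-dipolar cycloaddition of a nitrile oxide to an alkene.

Two bonds form, C1-C7 and O9-C5, so a new ring of five atoms closes through C1, N8, O9, C5 and C7, and C7-C5 drops to a single bond while C1-N8 drops from a triple to a double bond.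

How high is the barrier of this step? Which number does somebody mean when they quote it? How do the values move once the kind of energy and the starting point change?

Convention for everything below: the level is ωB97M-V/def2-TZVP//B3LYP-D3(BJ)/def2-SVP in the gas phase and the energies are given in electronic energy, unless something else is named; a barrier is counted from the separated molecules. On that convention the saddle point carries a barrier of 12.3 kcal/mol above the separated molecules, in electronic energy at ωB97M-V/def2-TZVP//B3LYP-D3(BJ)/def2-SVP in the gas phase.

Now the walk through the kinds of energy, starting from that bare electronic value. Zero-point energy is the vibrational energy that a molecule keeps even in its lowest vibrational state. Including it, the saddle point has a barrier of 12.9 kcal/mol above the separated molecules, in electronic energy with zero-point energy at ωB97M-V/def2-TZVP//B3LYP-D3(BJ)/def2-SVP in the gas phase. Enthalpy comes next, with a barrier of 12.3 kcal/mol above the separated molecules, in enthalpy at ωB97M-V/def2-TZVP//B3LYP-D3(BJ)/def2-SVP in the gas phase. Free energy brings in a barrier of 27.7 kcal/mol above the separated molecules, in free energy (harmonic, 1 atm) at ωB97M-V/def2-TZVP//B3LYP-D3(BJ)/def2-SVP in the gas phase. Changing the treatment of the low modes leads to a barrier of 27.2 kcal/mol above the separated molecules, in free energy (low modes after Grimme, 1 atm) at ωB97M-V/def2-TZVP//B3LYP-D3(BJ)/def2-SVP in the gas phase. Changing the standard state as well leads to a barrier of 25.3 kcal/mol above the separated molecules, in free energy (low modes after Grimme, 1 M) at ωB97M-V/def2-TZVP//B3LYP-D3(BJ)/def2-SVP in the gas phase.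

From where is the barrier counted? So far every count started from the separated molecules. The two partners also form a complex, the minimum at the reactant end of the path, and from there the saddle point has a barrier of 18.3 kcal/mol above the complex of the two partners, in electronic energy at ωB97M-V/def2-TZVP//B3LYP-D3(BJ)/def2-SVP in the gas phase. The same starting point, taken in free energy, gives a barrier of 19.9 kcal/mol above the complex of the two partners, in free energy (low modes after Grimme, 1 atm) at ωB97M-V/def2-TZVP//B3LYP-D3(BJ)/def2-SVP in the gas phase.

The level of the geometries has a gap of its own between the two zeros. Counted from the complex of the two partners the barrier in electronic energy at B3LYP-D3(BJ)/def2-SVP in the gas phase is 9.1 kcal/mol higher than counted from the separated molecules. One caution: in a basis of this size each partner borrows the other's basis functions once the two are close, which lowers the complex and the transition state by a few kcal/mol against the separated molecules (basis-set superposition).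

Where does the step lead? The step shows a -43.5 kcal/mol reaction energy between the minima at the two ends of the path, in electronic energy at B3LYP-D3(BJ)/def2-SVP in the gas phase. The step has a -53.4 kcal/mol reaction energy between the minima at the two ends of the path, in electronic energy at ωB97M-V/def2-TZVP//B3LYP-D3(BJ)/def2-SVP in the gas phase.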